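`CC[C@@H:4](c1ccncc1)[C:3](=O)[CH:5]=[N+:8]=[N-:1]`

Study notes, one step, read off the drawing. The carbonyl carbon C3 has two carbon neighbours, C4 and C5. C4 carries one hydrogen, an ethyl group and a pyridine ring bound through the ring carbon opposite the ring nitrogen, and C4 is a stereocentre. C5 carries one hydrogen and the diazo unit, with N8 bound to C5 and N1 at the end; the formal charges are plus on N8 and minus on N1. The step as drawn: `CC[C@@H:4](c1ccncc1)[C:3](=O)[CH:5]=[N+:8]=[N-:1]>>CC[C@@H:4](c1ccncc1)[CH:5]=[C:3]=O.[N:8]#[N:1]`. The step drawn here, read from left to right, is a Wolff rearrangement.

The left side is one molecule, the diazoketone `CC[C@H:4]([C:3](=O)[CH:5]=[N+:8]=[N-:1])c1ccncc1`. The right side is two molecules: the ketene `CC[C@H:4]([CH:5]=[C:3]=O)c1ccncc1` and dinitrogen `[N:8]#[N:1]`. New on the product side is C4-C5, which forms between the carbon bearing the ethyl group and the former diazo carbon. C4-C3 breaks, and C5-N8 breaks. C3-C5 is single on the left and rises to a double bond in the ketene, where C3 has C5 and its oxygen as neighbours. N8-N1 is drawn double on the left and triple in dinitrogen, and the two formal charges are gone on the right.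

A reaction energy is the difference between the separate, relaxed molecules of the two sides; all energies are electronic energies in the gas phase; one set of geometries, optimised at B3LYP-D3(BJ)/def2-SVP, serves both levels. The reaction energy of this step is -20.9 kcal/mol at B3LYP-D3(BJ)/def2-SVP, -27.4 kcal/mol at B3LYP-D3(BJ)/def2-TZVP, a shift of -6.5 kcal/mol. Over 110 counted steps of this class, the shift has its median at -5.9 kcal/mol; -6.4 kcal/mol to -5.3 kcal/mol holds eight of ten; this step is among those counted and lies under that span. For a further step in this class, its reaction energy at B3LYP-D3(BJ)/def2-SVP less 5.9 kcal/mol stands for the one at B3LYP-D3(BJ)/def2-TZVP; the margin is 0.6 kcal/mol (how far the span above reaches from its median); the margin is on the shift between the two levels alone, not on how accurate either level is. For this step the rule yields -20.9 kcal/mol less 5.9 kcal/mol, that is -26.8 kcal/mol; the value computed at B3LYP-D3(BJ)/def2-TZVP is -27.4 kcal/mol; the difference, 0.6 kcal/mol, is inside the margin; a step beyond the span's end nearer the median can still lie inside the margin, which is the span's longer side.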